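Exam question: in the step `c1ccc([C:5]#[N+:8][S-:3])cc1.CC(=O)O[CH:9]=[CH2:4]>>CC(=O)O[C@@H:9]1[C:5](c2ccccc2)=[N:8][S:3][CH2:4]1`, which bonds change, where on the path does the transition state lie, and how high is the barrier?

Answer. The left side holds two molecules. In `c1ccc([C:5]#[N+:8][S-:3])cc1` a phenyl ring sits on C5, and C5 is joined by a triple bond to N8. S3 hangs on N8, and the drawing puts a formal positive charge on N8 and a formal negative charge on S3. In `CC(=O)O[CH:9]=[CH2:4]` an acetate oxygen sits on C9, and C9 is joined by a double bond to C4, a methylene end that bears no other group. C5 and S3 are the two ends of a three-atom chain, and C9 and C4 are the two ends of a carbon-carbon double bond.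

The right side is `CC(=O)O[C@@H:9]1[C:5](c2ccccc2)=[N:8][S:3][CH2:4]1`. It is a five-membered ring that holds one sulfur and one nitrogen, with an acetate group and a phenyl ring on neighbouring ring carbons. Read around the ring, the atoms run C9, C5, N8, S3, C4 and back to C9. The phenyl ring stays on C5, and the acetate oxygen stays on C9. Two bonds form, C5-C9 and S3-C4. C9-C4 drops to a single bond. C5-N8 is drawn triple on the left and double on the right. The formal charges are gone from the right side.

As drawn, from left to right, this step is a 1,3-dipolar cycloaddition of a nitrile sulfide to an alkene.

The numbers need their conventions. Here the level is B3LYP-D3(BJ)/def2-SVP in the gas phase, energies are told in electronic energy and a barrier is measured from the complex of the two partners, save where something else is named. The charges are IAO charges and the bond orders are of Wiberg's kind, in the IAO basis.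

The atoms to watch are C5 and C9, and S3 and C4, the pairs joined on the right side. 1% of the way along the stretch of the path in which the bonds change, the electronic energy at B3LYP-D3(BJ)/def2-SVP in the gas phase lies 8.6 kcal/mol above the complex of the two partners; C5-C9 measures 2.70 Å (bond order 0.04), S3-C4 measures 2.97 Å (0.06). The path has a single stage.

Where does the transition state lie? The transition state comes at 40% of the stretch of the path in which the bonds change.

How far have the forming bonds moved in bond order at that point? The two forming bonds have made 30% of their change in bond order at the transition state, on average: by that measure (under 40% early, over 60% late) it is early; where it lies on the way, in per cent of the stretch, is another measure.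

How high does the transition state stand? The calculation finds a barrier of 15.5 kcal/mol above the complex of the two partners, in electronic energy at B3LYP-D3(BJ)/def2-SVP in the gas phase. Beside it stands a barrier of 17.8 kcal/mol above the complex of the two partners, in electronic energy at ωB97M-V/def2-TZVP//B3LYP-D3(BJ)/def2-SVP in the gas phase.

Back to C5-C9 and S3-C4. 99% of the way along the stretch of the path in which the bonds change, the electronic energy at B3LYP-D3(BJ)/def2-SVP in the gas phase lies 21.7 kcal/mol below the complex of the two partners; C5-C9 measures 1.60 Å (bond order 0.93), S3-C4 measures 2.09 Å (0.89).

At 99% of that stretch the path is not yet at its end: the energy there lies 12.3 kcal/mol above the minimum at the product end of the path. The step has a -34.0 kcal/mol reaction energy between the minima at the two ends of the path, in electronic energy at B3LYP-D3(BJ)/def2-SVP in the gas phase. This step's reaction energy is better taken from ωB97M-V/def2-TZVP, which on the same geometries gives -43.9 kcal/mol.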